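I start with what is drawn. The diene `F/[CH:8]=[CH:3]/[CH:4]=[CH2:1]` carries a fluorine on C8 and nothing but hydrogens on C1. The alkene `CC(=O)[C:6](C)=[CH2:2]` has a methyl group and an acetyl group on C6, while C2 is a bare methylene end. C1-C6 forms and C8-C2 forms. C4-C3 rises to a double bond, while C1-C4, C3-C8 and C2-C6 drop to single bonds. The product is `CC(=O)[C@:6]1(C)[CH2:1][CH:4]=[CH:3][C@H:8](F)[CH2:2]1`, a six-membered ring. The fluorine sits on C8 and the acetyl group on C6, with C2 between them. The saddle point is endo, with the diene s-cis.

How high is the climb? The forecaster reasoned that the acetyl group makes the alkene receptive to the diene. It thought that building a quaternary carbon at C6 would cost something. It reasoned that this pairing of ends is the less matched one for a diene substituted at its end. It thought that fluorine should damp the diene's readiness to give electrons. The barrier was therefore expected to lie above that of the simplest activated case. For the reaction energy, the forecaster reasoned that two pi bonds turning into two sigma bonds should release much energy. It expected the quaternary carbon and the ketone's lost conjugation to trim that release.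

Now I need a convention: energies are given in electronic energy at ωB97M-V/def2-TZVP//B3LYP-D3(BJ)/def2-SVP in the gas phase, unless something else is named, and a barrier is counted from the separated molecules. For this saddle point I get a barrier in electronic energy above the separated molecules at ωB97M-V/def2-TZVP//B3LYP-D3(BJ)/def2-SVP in the gas phase that comes to 19.2 kcal/mol. On the height, the blind forecast of 22.0 kcal/mol for the barrier in electronic energy above the separated molecules at ωB97M-V/def2-TZVP//B3LYP-D3(BJ)/def2-SVP in the gas phase lies 2.8 kcal/mol over the calculated value. The other side of the step has a reaction energy in electronic energy between the separate, relaxed molecules of the two sides at ωB97M-V/def2-TZVP//B3LYP-D3(BJ)/def2-SVP in the gas phase that comes to -45.8 kcal/mol. The blind forecast of -33.0 kcal/mol for the reaction energy in electronic energy between the separate, relaxed molecules of the two sides at ωB97M-V/def2-TZVP//B3LYP-D3(BJ)/def2-SVP in the gas phase lies 12.8 kcal/mol over the calculated value.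

Next I change the kind of energy, one rung at a time. With zero-point energy, going from electronic energy to electronic energy with zero-point energy at B3LYP-D3(BJ)/def2-SVP in the gas phase raises the barrier, counted from the separated molecules, by 1.7 kcal/mol. For enthalpy, going from electronic energy to enthalpy at B3LYP-D3(BJ)/def2-SVP in the gas phase moves the barrier, counted from the separated molecules, by 0.8 kcal/mol, which counts as about the same. Then comes free energy: going from electronic energy to free energy (harmonic, 1 atm) at B3LYP-D3(BJ)/def2-SVP in the gas phase raises the barrier, counted from the separated molecules, by 15.3 kcal/mol. That leaves a barrier in free energy (harmonic, 1 atm) above the separated molecules at ωB97M-V/def2-TZVP//B3LYP-D3(BJ)/def2-SVP in the gas phase that comes to 34.5 kcal/mol.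

The soft vibrations deserve care. After Grimme, each vibration's entropy lies between that of a harmonic oscillator and that of a free rotor, closer to the rotor the softer the vibration, while zero-point energy and enthalpy stay harmonic. With that treatment I find a barrier in free energy (low modes after Grimme, 1 atm) above the separated molecules at ωB97M-V/def2-TZVP//B3LYP-D3(BJ)/def2-SVP in the gas phase that comes to 34.7 kcal/mol. Changing the standard state as well brings a barrier in free energy (low modes after Grimme, 1 M) above the separated molecules at ωB97M-V/def2-TZVP//B3LYP-D3(BJ)/def2-SVP in the gas phase that comes to 32.8 kcal/mol.

Now I keep the geometries and change the level: with the saddle point and the minima on both sides kept as optimised at B3LYP-D3(BJ)/def2-SVP, the barrier in electronic energy above the separated molecules in the gas phase comes to 12.3 kcal/mol at B3LYP-D3(BJ)/def2-SVP, 12.2 kcal/mol at B3LYP-D3(BJ)/6-31G(d), 16.4 kcal/mol at M06-2X/6-311+G(d,p), 18.4 kcal/mol at M06-2X/def2-TZVP and 19.2 kcal/mol at ωB97M-V/def2-TZVP. Against the geometry's own level, going from B3LYP-D3(BJ)/def2-SVP to B3LYP-D3(BJ)/6-31G(d)//B3LYP-D3(BJ)/def2-SVP, in electronic energy in the gas phase, moves the barrier, counted from the separated molecules, by 0.1 kcal/mol, which counts as about the same. Then going from B3LYP-D3(BJ)/def2-SVP to M06-2X/6-311+G(d,p)//B3LYP-D3(BJ)/def2-SVP, in electronic energy in the gas phase, raises the barrier, counted from the separated molecules, by 4.1 kcal/mol. And going from B3LYP-D3(BJ)/def2-SVP to M06-2X/def2-TZVP//B3LYP-D3(BJ)/def2-SVP, in electronic energy in the gas phase, raises the barrier, counted from the separated molecules, by 6.1 kcal/mol.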